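The ring in which the bonds change belongs to the reaction `FC(F)(F)[C:4]#[N+:1][O-:9].CO/[CH:5]=[CH:3]/C#N>>CO[C@@H:5]1[C:4](C(F)(F)F)=[N:1][O:9][C@H:3]1C#N`: at the transition state it holds five atoms, C4, N1 and O9 from one partner and C5 and C3 from the other. The nitrile oxide `[O-:9][N+:1]#[C:4]C(F)(F)F` supplies the chain of three atoms. C4 is joined by a triple bond to N1, which carries a formal positive charge, and N1 is joined by a single bond to O9, which carries a formal negative charge. C4 also bears the trifluoromethyl group. The alkene `CO/[CH:5]=[CH:3]/C#N` supplies the other two atoms. C5 and C3 are joined by a double bond and each carries one hydrogen; C5 bears the methoxy group, C3 bears the cyano group, and these two groups are drawn trans across the double bond. The chain ends in C4 and O9, and the alkene unit ends in C5 and C3, so two new bonds are needed to close a ring. The product `CO[C@@H:5]1[C:4](C(F)(F)F)=[N:1][O:9][C@H:3]1C#N` shows which end meets which. C4-C5 forms, joining the carbon with the trifluoromethyl group to the carbon with the methoxy group, and O9-C3 forms, joining the oxygen to the carbon with the cyano group. In the same step C5-C3 drops to a single bond and C4-N1 drops to a double bond. The formal charges are gone from the drawn product. That product is a five-membered ring with nitrogen and oxygen as neighbours, and its C5 and C3 are stereocentres. Every atom of both partners stays in the product, and no bond to hydrogen changes. How high is the saddle point on the way to this product?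

Energies are electronic, at B3LYP-D3(BJ)/def2-SVP; the barrier is counted from the complex of the two partners; each number in a solvent rests on single points at the gas-phase geometries and is set against the gas phase; 0.5 kcal/mol or less counts as about the same. For this saddle point the calculation finds a barrier of 18.4 kcal/mol in the gas phase. In the conductor-like model acetonitrile raises the barrier by 0.6 kcal/mol and toluene raises it by 0.3 kcal/mol: the second counts as about the same as in the gas phase. In SMD acetonitrile raises the barrier by 0.7 kcal/mol and toluene raises it by 1.0 kcal/mol. Between the conductor-like model and SMD the barrier differs most for toluene: by 0.7 kcal/mol, SMD's being the higher. The charges are IAO charges. The labelled atoms are C4, N1 and O9 of the nitrile oxide and C5 and C3 of the alkene; at them C4-C5 and O9-C3 form, C5-C3 drops to a single bond and C4-N1 drops to a double bond. Signs aside, the labelled atoms bear 0.27 e less charge at the transition state than at the reactant end of the path. Of every 100 steps computed alike whose labelled atoms bear over 0.10 e less charge, signs aside, at the transition state, acetonitrile in the conductor-like model lowers the barrier in 31, leaves it about the same in 37 and raises it in 32: this step is one of the 32 with the higher barrier; in SMD acetonitrile raises this step's barrier.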